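In `C[C:6](=[O:1])[N:8](C)[C:3](N)=O>>C/[C:6]([O:1][C:3](N)=O)=[N:8]\C`, you have C3-O1 to make and N8-C3 to break. Sorted by what happens to the bonds, this step stands with steps that start from one molecule, from two public data sets, recomputed at one level, in which likewise a carbon-oxygen bond forms, a carbon-nitrogen bond breaks, a carbon-nitrogen single bond becomes a double bond and a carbon-oxygen double bond becomes a single bond. The class takes in which changing bonds share an atom and leaves out all else in a structure; in size the members go up to 10 non-hydrogen atoms.

What is the starting molecule? It is a urea with C3 as its carbonyl carbon. One side of C3 carries a free amino group, and the other side carries N8. What else sits on N8? Two groups: a methyl group and an acetyl group. N8 therefore holds three carbons, C3, C6 and the methyl carbon, and no hydrogen. The acetyl group brings in C6, which bears a methyl group and a double bond to O1. Now count along the chain: O1 is joined to C6, C6 to N8 and N8 to C3, so O1 and C3 are the two ends of a chain of four atoms. What does the saddle point look like? There the reacting atoms O1, C6, N8 and C3 form a ring of four atoms. And the two remaining bonds? N8-C6 rises to a double bond, and C6-O1 drops to a single bond. The product is an imidate whose oxygen O1 bridges C6 and C3. C3 now stands in a carbamate, bearing O1, the amino group and its carbonyl oxygen, and N8 now bears only its methyl group and C6.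

Measured from the minimum at the reactant end of the path, the two barriers share one level, B3LYP-D3(BJ)/def2-SVP, which also gave geometries and harmonic frequencies; the gas counts as ideal, 1 atm, 298.15 K; in this class one molecule passes through the saddle point. To the electronic barrier are added the changes in zero-point energy and thermal enthalpy and the entropy term, which is minus the temperature times the change in entropy. For this step the calculation gives 49.6 kcal/mol in electronic energy and 46.7 kcal/mol in free energy: its correction is -2.9 kcal/mol. A lone molecule gives up neither its translation nor much of its rotation on the way up, so the entropy term stays small: -0.8 kcal/mol. 111 of this class's steps give a median correction of -2.3 kcal/mol; their middle four fifths span -3.1 kcal/mol to -1.1 kcal/mol; the step told here lies inside that range. Taking 2.3 kcal/mol off the electronic barrier of each of these steps gave the one in free energy to within 1.2 kcal/mol in at least four cases in five: the margin to keep. What the median correction gives here, 47.3 kcal/mol, misses the computed 46.7 kcal/mol by 0.6 kcal/mol: inside the margin.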